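What sits on the reacting atoms? In the ketene `O=[C:4]=[C:9](Br)Br`, C9 carries two bromine atoms and C4 is the carbonyl carbon, joined to C9 by a double bond. In the alkyne `C[C:8]#[CH:6]`, C8 carries a methyl group and C6 carries one hydrogen. The product is `C[C:8]1=[CH:6][C:9](Br)(Br)[C:4]1=O`.

As drawn, from left to right, this step is a [2+2] cycloaddition of a ketene with an alkyne to a cyclobutenone.

Which bonds are new on the product side? Two bonds form between the two molecules. C9-C6 joins the dibromo carbon of the ketene to the hydrogen-bearing end of the alkyne. C4-C8 joins the carbonyl carbon to the methyl-bearing end.

Which bonds are gone? As drawn, no two bonded atoms come apart. C9-C4, a double bond in the ketene, drops to a single bond. C8-C6, a triple bond in the alkyne, is a double bond in the product.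

How many molecules stand on each side? The left side holds two, and the right side holds one, with a ring of four carbon atoms.

Geometries, harmonic frequencies and energies are all computed at B3LYP-D3(BJ)/def2-SVP in the gas phase; both reaction energies are differences between the separate, relaxed molecules of the two sides, product side less reactant side; the class is one in which two molecules become one; each species counts as an ideal gas at 1 atm, 298.15 K. In electronic energy the reaction energy is -54.4 kcal/mol, in free energy -39.4 kcal/mol: this step's correction comes to +15.0 kcal/mol. By itself the entropy term is +12.5 kcal/mol: of two molecules' translation and rotation only one molecule's is left in the product; zero-point energy and thermal enthalpy make up the other +2.5 kcal/mol of the correction. Over all 22,021 computed steps in which two molecules become one, whatever their class, none larger than 28 non-hydrogen atoms, the corrections centre on a median of +18.1 kcal/mol, with four in five between +16.1 kcal/mol and +19.7 kcal/mol; a step of an unknown class can go by this: add 18.1 kcal/mol to its electronic reaction energy, give or take 2.0 kcal/mol. The margin is too narrow for some kinds of joining, though, whose correction is only about 15 kcal/mol. The 76 steps counted for this class have their median correction at +15.9 kcal/mol, and four in five of the corrections lie between +15.0 kcal/mol and +17.3 kcal/mol; this step's own correction lies at the lower end of that range. To estimate the reaction energy in free energy of a further step of this class, add 15.9 kcal/mol to its electronic reaction energy and allow 1.4 kcal/mol, that range's farthest reach from its median; a margin here is on the correction alone, not on the reaction energy's own accuracy. Worked on this step, the rule by the count of molecules gives -36.3 kcal/mol; computed: -39.4 kcal/mol; 3.1 kcal/mol apart, outside the count's margin of 2.0 kcal/mol. The class's rule on this step: -54.4 kcal/mol plus 15.9 kcal/mol gives -38.5 kcal/mol, 0.9 kcal/mol from the computed -39.4 kcal/mol, inside the class's margin of 1.4 kcal/mol; the nearer estimate is the class's.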